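The first thought on seeing `C[C:9]1=[CH:5][C:1](=O)[C@@H:8]1CC#N>>C/[C:9]([CH:5]=[C:1]=O)=[CH:8]\CC#N` goes to the four-membered ring on the left, the only ring in the drawing. That ring holds C1, C5, C9 and C8. C1 carries the carbonyl oxygen, C5 bears one hydrogen and is double-bonded to C9, C9 carries the methyl group, and C8, the stereogenic carbon, carries the cyanomethyl group and is bonded to both C9 and C1. The right side of the arrow has no ring: C1 stands between the oxygen and C5 as the central carbon of a ketene, and C9 is joined to C5 by a single bond and to C8 by a double bond. Read side by side, the two structures say what must change: C1-C8 breaks, C1-C5 rises to a double bond, C9-C8 rises to a double bond, and C5-C9 drops to a single bond.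

As drawn, from left to right, this step is an electrocyclic ring opening of a cyclobutenone to a vinylketene.

The forecaster pictured the loss of the C1-C8 ring bond as the event around which everything else would turn. The forecaster reasoned that the electrons would redistribute so that C1 would become the ketene carbon, while C9 and C8 would become a new alkene. The forecaster judged that the groups on the reacting atoms would matter only modestly. The forecaster thought that the methyl group on C9 would act as a spectator, because the carbon bearing it would not be part of the breaking bond. The forecaster reasoned that the cyanomethyl group on C8 could donate little and would neither speed nor slow the opening significantly, because it would stand out of conjugation with the breaking bond. The forecaster expected the ketene to lie not greatly below the ring, which would leave the two sides close in energy. The forecaster settled on a figure for the barrier in free energy from these judgements. The forecaster expected C1-C8 to be stretched past a normal single bond and to stay short of fully broken, because rotation of the termini and the buildup of ketene character should proceed along with the cleavage. The forecaster fixed on one distance for that stretched bond. The forecaster concluded that the transition state should lie roughly midway between reactant and product, neither distinctly early nor late, because the two sides would be close in energy and both would need substantial geometric reorganization.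

The calculation locates a saddle point with a single imaginary frequency of 562i cm-1, and the path has a single stage. The path runs from a C1-C8 distance of 1.57 Å at the reactant end of the path to a C1-C8 distance of 2.12 Å at the transition state. The forecast of 2.10 Å for C1-C8 was 0.02 Å too short, which counts as a hit.

For the electronic picture, the bond orders are of Wiberg's kind, in the IAO basis and the charges are IAO charges, at B3LYP-D3(BJ)/def2-SVP. Along the path, C1 holds 0.37 e on C1 at the reactant end of the path and 0.40 e on C1 at the transition state. In the same way, C8 holds -0.16 e on C8 at the reactant end of the path and -0.24 e on C8 at the transition state. The optimised saddle point shows a C1-C8 bond order of 0.42 beside a C1-C5 bond order of 1.34. The same structure shows a C9-C8 bond order of 1.31 beside a C5-C9 bond order of 1.39. C1-C8 has covered 57% of the way to its product bond order. On the position of the saddle point along the path, the blind forecast that the transition state would be central holds: the transition state is central.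

Unless something else is named, an energy here is a free energy (harmonic, 1 M) at ωB97M-V/def2-TZVP on geometries from B3LYP-D3(BJ)/def2-SVP in the gas phase, and a barrier is counted from the reactant at its lowest located minimum. Between the two ends the calculation finds a reaction energy in free energy (harmonic, 1 M) between the separate, relaxed molecules of the two sides at ωB97M-V/def2-TZVP//B3LYP-D3(BJ)/def2-SVP in the gas phase that comes to 0.2 kcal/mol. Going from the gas phase to a conductor-like polarizable continuum model of acetonitrile at B3LYP-D3(BJ)/def2-SVP, in electronic energy, raises the barrier, counted from the reactant at its lowest located minimum, by 1.3 kcal/mol, and going from the gas phase to the SMD (solvation model based on density) continuum model of acetonitrile at B3LYP-D3(BJ)/def2-SVP, in electronic energy, raises the barrier, counted from the reactant at its lowest located minimum, by 1.8 kcal/mol. Going from the gas phase to a conductor-like polarizable continuum model of toluene at B3LYP-D3(BJ)/def2-SVP, in electronic energy, moves the barrier, counted from the reactant at its lowest located minimum, by 0.8 kcal/mol, which counts as about the same, and going from the gas phase to the SMD (solvation model based on density) continuum model of toluene at B3LYP-D3(BJ)/def2-SVP, in electronic energy, raises the barrier, counted from the reactant at its lowest located minimum, by 1.2 kcal/mol.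

How high is the climb from the reactant to the saddle point? Keeping the structures of the saddle point and of the minima on both sides as B3LYP-D3(BJ)/def2-SVP gave them, the barrier in free energy (harmonic, 1 M) above the reactant at its lowest located minimum in the gas phase is 23.7 kcal/mol at B3LYP-D3(BJ)/def2-SVP, 26.3 kcal/mol at M06-2X/6-311+G(d,p), 26.0 kcal/mol at M06-2X/def2-TZVP, 27.8 kcal/mol at ωB97X-D/6-311+G(d,p) and 26.6 kcal/mol at ωB97M-V/def2-TZVP. The blind forecast of 29.0 kcal/mol for the barrier in free energy (harmonic, 1 M) above the reactant at its lowest located minimum at ωB97M-V/def2-TZVP//B3LYP-D3(BJ)/def2-SVP in the gas phase was 2.4 kcal/mol too high.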